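`CO[C:1](C)=[C:2]=O.FC(F)(F)c1cccc([CH:6]=[O:8])c1>>CO[C@:1]1(C)[C:2](=O)[O:8][C@H:6]1c1cccc(C(F)(F)F)c1`

`CO[C:1](C)=[C:2]=O.FC(F)[CH:6]=[O:8]>>CO[C@@:1]1(C)[C:2](=O)[O:8][C@@H:6]1C(F)F`

The two reactions drawn here belong to one class: read from left to right, each is a [2+2] cycloaddition of a ketene with a carbonyl compound to a beta-lactone.

One group separates the two structures: the group on C6, the aldehyde carbon. In the 3-(trifluoromethyl)phenyl member, C6 carries a benzene ring, and the trifluoromethyl group stands on that ring at the meta position, counted from the ring carbon joined to C6. In the difluoromethyl member, C6 carries a carbon bearing two fluorines and one hydrogen. In both members the group sits directly on C6, an atom that gains a bond in the reaction.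

The ketene partner is the same in both. Its C1 carries a methoxy group and a methyl group and is double-bonded to C2, and C2 is double-bonded to its own oxygen. The aldehyde partner brings C6, with one hydrogen on it, double-bonded to O8.

Two new bonds form: C1-C6 and C2-O8. No bond breaks outright. C1-C2 drops to a single bond, and C6-O8 drops to a single bond. The oxygen on C2 stays there as a carbonyl oxygen.

The product of each member is a beta-lactone, a four-membered ring. Going round it, the ring atoms are C1, C2, O8 and C6. C1 keeps its methoxy and methyl groups, and C6 keeps its hydrogen and the group that differs.

A gap is called only where it is larger than 1.0 kcal/mol; the numbers compared are barriers at B3LYP-D3(BJ)/def2-SVP in the gas phase; for either member a barrier is the height above the separated molecules; both kinds of energy are asked on one set of geometries, optimised at B3LYP-D3(BJ)/def2-SVP, with the harmonic frequencies from there; the free energies are for 298.15 K, each molecule taken as an ideal gas at 1 atm; the free energy, unlike the electronic energy, counts that two separate molecules give up free motion to reach one saddle point.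

The 3-(trifluoromethyl)phenyl member's barrier stands at 8.6 kcal/mol and the difluoromethyl member's at 8.7 kcal/mol in electronic energy: the two lie 0.1 kcal/mol apart, too close to call.

The barriers in free energy are 22.7 kcal/mol for the 3-(trifluoromethyl)phenyl member and 24.1 kcal/mol for the difluoromethyl member; the 3-(trifluoromethyl)phenyl member's is the lower by 1.4 kcal/mol.

The change from electronic energy to free energy moves the 3-(trifluoromethyl)phenyl member's barrier by +14.1 kcal/mol and the difluoromethyl member's by +15.4 kcal/mol; the gap, the difluoromethyl member's barrier less the 3-(trifluoromethyl)phenyl member's, goes from +0.1 kcal/mol to +1.4 kcal/mol: a move of 1.3 kcal/mol.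

Across 461 counted pairs of 357 reactions in this class, by size, the median move is 14.1 kcal/mol for a barrier and 0.3 kcal/mol for a gap, and eight gaps of ten move by 0.8 kcal/mol or less; among the 338 pairs with a called gap in electronic energy the order is the same in free energy for 325, the other way round for none and too close to call for 13; the count holds this pair too.

Should a further pair of this class come up, the gap in electronic energy carries over to free energy as it is, within 0.8 kcal/mol in eight cases of ten; a barrier by itself moves by 14.1 kcal/mol in the median, at least twice as far as a gap (0.3 kcal/mol); how true the harmonic treatment is lies outside these numbers.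

Here the gap moves by 1.3 kcal/mol and so lies beyond the 0.8 kcal/mol that eight of ten keep; too close to call in electronic energy, the pair's order is called in free energy: the 3-(trifluoromethyl)phenyl member has the lower barrier.

How often such an estimate holds was counted on some computed cases of the class; for further cases it may hold less often.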